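`O=[S:1]1(=O)[CH2:5][CH:9]=[CH:3][CH:6]=[C:7](C2CC2)[CH2:4]1`

Keep your eye on the bonds C5-S1 and C4-S1 as you read this reaction: `O=[S:1]1(=O)[CH2:5][CH:9]=[CH:3][CH:6]=[C:7](C2CC2)[CH2:4]1>>O=[S:1]=O.C1CC1[C:7](/[CH:6]=[CH:3]\[CH:9]=[CH2:5])=[CH2:4]`. The step drawn here, read from left to right, is a cheletropic loss of sulfur dioxide from a 2,7-dihydrothiepine 1,1-dioxide to a hexa-1,3,5-triene whose middle double bond is cis along the chain.

What stands on the left? One molecule, with a ring of seven members, six carbons and one sulfur. S1 carries two oxygens, each by a double bond, and its two ring neighbours, C5 and C4, are both methylene carbons. From C5 the ring runs through C9, C3, C6 and C7 to C4, with double bonds at C9-C3 and C6-C7. C7 also carries a cyclopropyl group. What stands on the right? Two molecules: sulfur dioxide, which holds S1 and both oxygens, and an open carbon chain with C5 and C4 as its two ends. Which bonds are gone? C5-S1 and C4-S1 both break. Does a new link join two atoms that were apart? No, each remaining change lies along the old carbon skeleton. C5-C9, C3-C6 and C7-C4 each rise to a double bond. C9-C3 and C6-C7 each drop to a single bond.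

Both levels are run on one set of geometries, from B3LYP-D3(BJ)/def2-SVP; reaction energies are differences between the separate, relaxed molecules of the two sides; all energies are electronic energies in the gas phase. At B3LYP-D3(BJ)/def2-SVP this step's reaction energy is 17.9 kcal/mol; at ωB97M-V/def2-TZVP it is 24.5 kcal/mol: a shift of +6.6 kcal/mol. In this class, with 137 steps counted, the median shift is +7.2 kcal/mol and eight of ten fall between +5.3 kcal/mol and +8.6 kcal/mol; this step is among those counted and lies inside that span. With a further step of this class in hand, add 7.2 kcal/mol to its reaction energy at B3LYP-D3(BJ)/def2-SVP to estimate the one at ωB97M-V/def2-TZVP; 1.9 kcal/mol is the margin (how far that span reaches from its median); it is the shift's spread that the margin measures: how near either level comes to the true value is another matter. Applied to this step, the rule turns 17.9 kcal/mol into 25.1 kcal/mol (plus 7.2 kcal/mol), against 24.5 kcal/mol at ωB97M-V/def2-TZVP, 0.6 kcal/mol away, inside the margin.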